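Start with the groups around the reacting atoms, as you find them drawn in this reaction: `COc1ccc([C:7](=[CH2:6])/[CH:2]=[CH:4]\[CH3:1])cc1>>COc1ccc(/[C:7]([CH3:6])=[CH:2]/[CH:4]=[CH2:1])cc1`. As drawn, from left to right, this step is a [1,5]-sigmatropic hydrogen shift. What sits on C7? A phenyl ring carrying a methoxy group at the ring position opposite C7. C7 also holds a terminal methylene, C6, through a double bond, and it is joined to C2 by a single bond. Along the chain, C2 is joined by a double bond to C4, and each of these two carbons carries one hydrogen. That double bond is drawn cis: C7 and C1 stand on the same side of it. And C1? It is a methyl group on C4, and H1 is one of its three hydrogens. The reactant is a diene with an aryl group on an inner carbon, a bare methylene at one end and a methyl group at the other.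

Which bonds change? The H1-C1 bond breaks and the H1-C6 bond forms, which carries H1 from one end of the chain to the other. Between those two ends, C1-C4 rises to a double bond, C4-C2 drops to a single bond, C2-C7 rises to a double bond, and C7-C6 drops to a single bond. What is new in the product? C6 is a methyl group on C7, C1 is a terminal methylene on C4, and the new double bond C2-C7 has the aryl ring and C4 on opposite sides as drawn.

Barriers from the reactant at its lowest located minimum, in electronic energy, in the gas phase, on geometries optimised at B3LYP-D3(BJ)/def2-SVP. From M06-2X/def2-TZVP to ωB97M-V/def2-TZVP this step's barrier goes from 36.0 kcal/mol to 36.4 kcal/mol: by +0.4 kcal/mol. Of its class 502 steps are computed alike: for them that move has a median of +0.2 kcal/mol, and eight of ten lie between -0.4 kcal/mol and +1.0 kcal/mol: this step lies inside that span. Between M06-2X/def2-TZVP and ωB97M-V/def2-TZVP the class's median move is small, +0.2 kcal/mol: on a next step of this class computed alike it is the allowance that counts: 0.8 kcal/mol around the barrier at M06-2X/def2-TZVP with the median added, as in eight of ten or more of these steps. Tried on this step: 36.2 kcal/mol expected, 36.4 kcal/mol found at ωB97M-V/def2-TZVP: off by 0.2 kcal/mol, inside the allowance.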